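`C[Si](C)(C)C/C=[C:2]1\[CH2:3][C:7](=O)[O:9]1`

A: Two bonds have to break, C3-C2 and C7-O9. No bond forms between atoms that were apart. C3-C7 rises to a double bond, and O9-C2 rises to a double bond as well. The whole change is `C[Si](C)(C)C/C=[C:2]1\[CH2:3][C:7](=O)[O:9]1>>C[Si](C)(C)CC=[C:2]=[O:9].O=[C:7]=[CH2:3]`.

B: Walk me through the reactant.

A: The reactant is `C[Si](C)(C)C/C=[C:2]1\[CH2:3][C:7](=O)[O:9]1`, and its lactone ring has four members. Going round it, C2 is bonded to C3, C3 to C7, C7 to O9, and O9 back to C2. C7 carries the carbonyl oxygen and C3 is a methylene carbon. C2 holds the exocyclic double bond to the carbon that bears the trimethylsilylmethyl group.

B: And what comes apart?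

A: C3-C2 and C7-O9 are opposite sides of the ring, so cutting both divides it into two pieces. C2 and O9 stay with the silicon chain as `C[Si](C)(C)CC=C=O`. C3 and C7 leave with the carbonyl oxygen as `C=C=O`.

B: Which atoms end up doubly bonded?

A: In the silicon-bearing product, C2 has two double bonds, one to O9 and one to the chain carbon. That second one is present on both sides of the arrow. In the other product, C7 has two double bonds, one to C3 and one to the carbonyl oxygen. O9 starts bonded to two ring carbons and ends bonded to C2 alone.

B: What is the step called?

A: The step drawn here, read from left to right, is a [2+2] cycloreversion of a 4-alkylidene beta-lactone to two ketenes.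

B: Then here is what is open. Where does the transition state lie? Do C3-C2 and C7-O9 change together, or one after the other? And how high is the barrier?

A: We follow the path to find out. What follows is electronic energy at B3LYP-D3(BJ)/def2-SVP in the gas phase wherever nothing else is named, with each barrier counted from the minimum at the reactant end of the path. Bond orders are Wiberg bond orders in the IAO basis and charges are IAO charges.

B: Begin near the start of the stretch. Which distances do we look at there?

A: The two ring bonds that have to break. In the calculation, at 2% of the stretch of the path in which the bonds change the electronic energy at B3LYP-D3(BJ)/def2-SVP in the gas phase is 20.1 kcal/mol above the minimum at the reactant end of the path, with C3-C2 at 1.51 Å (bond order 0.98), C7-O9 at 1.44 Å (0.92).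

B: Now go to the transition state. Where is it, and what do those two ring bonds look like at that point?

A: The transition state lies at 60% of the stretch of the path in which the bonds change. Around the ring at that point, at 60% of the stretch of the path in which the bonds change the electronic energy at B3LYP-D3(BJ)/def2-SVP in the gas phase is 50.9 kcal/mol above the minimum at the reactant end of the path, with C3-C2 at 1.68 Å (bond order 0.68), C7-O9 at 2.42 Å (0.15). The point at 60% of that stretch is not the path's end: its energy stands 26.5 kcal/mol above the minimum at the product end of the path. The step has a 24.4 kcal/mol reaction energy in electronic energy between the minima at the two ends of the path at B3LYP-D3(BJ)/def2-SVP in the gas phase.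

B: How high is the barrier?

A: The climb comes out as a 50.9 kcal/mol barrier in electronic energy above the minimum at the reactant end of the path at B3LYP-D3(BJ)/def2-SVP in the gas phase. Beside it stands a 52.9 kcal/mol barrier in electronic energy above the minimum at the reactant end of the path at ωB97M-V/def2-TZVP//B3LYP-D3(BJ)/def2-SVP in the gas phase.

B: And how would you place the saddle point if you go by the bonds?

A: Judged by how far the bond changes have come, the transition state is central.

B: That leaves the sequence. What do C3-C2 and C7-O9 do along the path?

A: Along the path the bonds change in one stage. In the calculation, C7-O9 reaches half of its change at 32% of the stretch of the path in which the bonds change, and C3-C2 reaches half of its change at 69% of that stretch. Along the path C3-C2 lags behind C7-O9.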